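`CC/[CH:8]=[N+:6](/C)[CH2-:4].C[CH:7]=[CH2:2]`

The ring of atoms in which the bonds change runs through C8, N6, C4, C7 and C2, five atoms from the two molecules on the left of `CC/[CH:8]=[N+:6](/C)[CH2-:4].C[CH:7]=[CH2:2]>>CC[C@H:8]1[N:6](C)[CH2:4][C@@H:7](C)[CH2:2]1`. The step drawn here, read from left to right, is a 1,3-dipolar cycloaddition of an azomethine ylide to an alkene. The ylide is `[CH2-:4]/[N+:6](C)=[CH:8]\CC`: N6 carries a formal positive charge and is doubly bonded to C8, and C4 is a methylene carbon with a formal negative charge. The alkene is propene, `[CH2:2]=[CH:7]C`, in which the terminal methylene carbon C2 is doubly bonded to C7. The product is the single neutral molecule `CC[C@@H:8]1[CH2:2][C@H:7](C)[CH2:4][N:6]1C`, a pyrrolidine. Two new bonds join the two molecules: C8-C2 forms and C4-C7 forms. C8-N6 drops to a single bond, and C2-C7 drops to a single bond. At the reacting atoms sit an ethyl group on C8, a methyl group on N6 and a methyl group on C7. In the product as drawn, C8 and C7 are stereocentres. The transition state is exo, with the methyl group on C7 as the reference group. Throughout this class two molecules become one; geometries, harmonic frequencies and energies are all computed at B3LYP-D3(BJ)/def2-SVP in the gas phase; both reaction energies are taken between the separate, relaxed molecules of the two sides, the reactant side's energy being taken off the product side's. For this step the calculation gives a reaction energy of -67.4 kcal/mol in electronic energy and of -60.8 kcal/mol with zero-point energy: its correction is +6.6 kcal/mol. Every vibration keeps some energy even at absolute zero, its zero-point energy; one molecule made from two has more vibrations than the two had together. Across all classes, over 22,029 computed steps in which two molecules become one (none larger than 28 non-hydrogen atoms), +4.5 kcal/mol is the median correction, and from +3.4 kcal/mol to +5.6 kcal/mol lie four in five; without a class to go by, the estimate is the electronic reaction energy plus 4.5 kcal/mol, give or take 1.1 kcal/mol. That count is mostly of cycloadditions, though, and a whole class of any kind can lie outside its margin. Narrowed to this class (449 counted steps) the median correction is +5.2 kcal/mol and four in five fall between +4.6 kcal/mol and +6.3 kcal/mol; the step told here stands over that range. With the class known, add 5.2 kcal/mol to a further step's electronic reaction energy to get the one with zero-point energy, with a margin of 1.1 kcal/mol, as far as that range reaches from the median; what the margin covers is the correction's spread, not the error of a reaction energy. Worked on this step, the rule by the count of molecules gives -62.9 kcal/mol; computed: -60.8 kcal/mol; 2.1 kcal/mol apart, outside the count's margin of 1.1 kcal/mol. By the class's median, -67.4 kcal/mol plus 5.2 kcal/mol, the estimate for this step is -62.2 kcal/mol: a gap of 1.4 kcal/mol to the computed -60.8 kcal/mol, outside the class's margin of 1.1 kcal/mol; of the two the class's rule lands nearer.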